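`CC[C:7]#[N+:4][O-:8].C[C:6]1=[CH:3]CCC1=O>>CC[C:7]1=[N:4][O:8][C@@:6]2(C)C(=O)CC[C@@H:3]12`

`CC[C:7]#[N+:4][O-:8].CO[C:6]1=[CH:3]CCC1=O>>CC[C:7]1=[N:4][O:8][C@@:6]2(OC)C(=O)CC[C@@H:3]12`

As drawn, from left to right, either reaction is a 1,3-dipolar cycloaddition of a nitrile oxide to an alkene.

The two reactions differ at one position: the methyl member carries a methyl group on C6, and the methoxy member carries a methoxy group, bound through its oxygen, on that same atom. One partner in each reaction is the nitrile oxide, the chain C7-N4-O8 with an ethyl group on C7, drawn with a positive charge on N4 and a negative charge on O8. The other partner is a cyclopentenone, a ring of five carbon atoms that includes a ketone carbonyl carbon. Its double bond joins C6 and C3; C3 bears a hydrogen, and C6 is bonded directly to the carbonyl carbon. In both members two bonds form, C7-C3 and O8-C6. C3-C6 drops to a single bond, the triple bond C7-N4 becomes a double bond, and no bond breaks as drawn. The changed group stands on C6, an atom that gains a bond to O8. Each product is bicyclic: a new ring of five atoms, C7, N4, O8, C6 and C3, shares the C3-C6 bond with a cyclopentanone ring. In the products C6 carries O8, C3, the carbonyl carbon and the methyl or methoxy group.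

Gaps of 1.0 kcal/mol or less are left uncalled; one set of geometries, from B3LYP-D3(BJ)/def2-SVP, serves both levels; the barriers are given in electronic energy, in the gas phase; the two barriers have the same kind of zero: the separated molecules.

The barriers at B3LYP-D3(BJ)/def2-SVP are 8.7 kcal/mol for the methyl member and 4.7 kcal/mol for the methoxy member, a gap of 4.0 kcal/mol with the methoxy member as the lower.

At ωB97M-V/def2-TZVP the calculation gives 14.2 kcal/mol for the methyl member and 11.9 kcal/mol for the methoxy member; the methoxy member's is the lower by 2.3 kcal/mol.

With the change of level the methyl member's barrier moves by +5.5 kcal/mol and the methoxy member's by +7.2 kcal/mol: the gap (the methoxy member's barrier less the methyl member's) goes from -4.0 kcal/mol to -2.3 kcal/mol and so moves by 1.7 kcal/mol.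

For the 781 pairs counted in this class, which 884 reactions make up, 4.8 kcal/mol is the median size of a barrier's move and 0.3 kcal/mol that of a gap's; eight of ten gaps move by 0.6 kcal/mol or less; the order that is called at B3LYP-D3(BJ)/def2-SVP, in 445 pairs, stands at ωB97M-V/def2-TZVP in 409, is turned round in none and is too close to call in 36; the count takes in this pair too.

Where a further pair of the class comes in, the gap at ωB97M-V/def2-TZVP is usually found within 0.6 kcal/mol of the gap at B3LYP-D3(BJ)/def2-SVP; a single barrier is another matter: its median move, 4.8 kcal/mol, is at least twice the gap's, 0.3 kcal/mol; the 0.6 kcal/mol comes from the spread of the gaps' moves and says nothing of the error of either level.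

Worked on this pair: a move of 1.7 kcal/mol, beyond the allowance of 0.6 kcal/mol; the order of the two holds, with the methoxy member the lower at B3LYP-D3(BJ)/def2-SVP as at ωB97M-V/def2-TZVP.

How often such an estimate holds was counted on some computed cases of the class; for further cases it may hold less often.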